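Groups on the reacting atoms, as drawn in `C[C:5]#[N+:1][CH2-:9].COC(OC)[C:6](C)=[CH2:7]>>COC(OC)[C@@:6]1(C)[CH2:9][N:1]=[C:5](C)[CH2:7]1`: on the ylide, C5 carries a methyl group and is triply bonded to N1, which holds the formal positive charge, and C9 is a methylene end with the formal negative charge. On the alkene, C7 is a terminal methylene, and C6 carries a methyl group and a dimethoxymethyl group, a carbon with two methoxy groups and one hydrogen. As drawn, from left to right, this step is a 1,3-dipolar cycloaddition of a nitrile ylide to an alkene. Two bonds form: C5-C7 joins the methyl-bearing carbon of the ylide to the terminal methylene of the alkene, and C9-C6 joins the methylene end of the ylide to the substituted alkene carbon. C7-C6 drops to a single bond, and the triple bond of the ylide appears in the product as a carbon-nitrogen double bond. New in the product is a five-membered ring of C5, C7, C6, C9 and N1, with both formal charges gone. C6 is now a quaternary stereocentre, and C5 bears the double bond to N1. On geometries from B3LYP-D3(BJ)/def2-SVP throughout: electronic energies in the gas phase, with barriers from the separated molecules. 11.2 kcal/mol at B3LYP/def2-SVP, 3.4 kcal/mol at B3LYP-D3(BJ)/def2-SVP: this step's barrier moves by -7.8 kcal/mol between the two. The moves of 250 steps computed alike in its class have the median -7.2 kcal/mol; eight of ten of those steps lie between -8.7 kcal/mol and -6.1 kcal/mol: this step lies inside that span. The class's median added to the barrier at B3LYP/def2-SVP estimates the barrier at B3LYP-D3(BJ)/def2-SVP for a next step computed alike, 1.5 kcal/mol being the allowance: of the steps counted, eight of ten or more bear that out. By themselves this step's two barriers differ by 7.8 kcal/mol; the sum with the median, 4.0 kcal/mol, is 0.6 kcal/mol off, within the allowance. This step is one of the 250 steps counted.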